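Question: which bonds have to break, and which change their order, in `N#C[C:2]1=[C:9](C#N)[C@H:8]2[CH2:5][CH2:3][C@@H:10]1[CH:1]=[C:7]2c1ccc(Cl)cc1>>N#C[c:2]1[c:9](C#N)[cH:8][c:7](-c2ccc(Cl)cc2)[cH:1][cH:10]1.[CH2:5]=[CH2:3]`? The step drawn here, read from left to right, is a retro-Diels-Alder loss of an alkene from a bicyclooctadiene to an arene. The bonds that have to break are C8-C5 and C10-C3. Every other change lies on a bond already drawn: C8-C9, C8-C7, C2-C10 and C10-C1 gain double-bond character, C3-C5 rises to a double bond, and C9-C2 and C1-C7 give up double-bond character. The reactant `N#C[C:9]1=[C:2](C#N)[C@H:10]2[CH:1]=[C:7](c3ccc(Cl)cc3)[C@@H:8]1[CH2:5][CH2:3]2` has two bridgehead carbons, C8 and C10, and each of them bears one hydrogen. Three bridges of two carbons join these bridgeheads. One bridge is C5 and C3, two methylene groups joined by a single bond, with C5 on C8 and C3 on C10. The second is C9 and C2, joined by a double bond, with C9 on C8 and C2 on C10; each of these two carbons bears a cyano group. The third is C7 and C1, also joined by a double bond, with C7 on C8 and C1 on C10. C7 bears a phenyl ring with chlorine para to the point of attachment, and C1 bears one hydrogen. Any two bridges close a six-membered ring with the bridgeheads, and the ring that holds both drawn double bonds has C8 and C10 opposite each other. The cyano groups and the chlorophenyl ring keep all their own bonds. The products are ethene, made of C5 and C3, and the arene `N#C[c:2]1[cH:10][cH:1][c:7](-c2ccc(Cl)cc2)[cH:8][c:9]1C#N`, whose new benzene ring is built from C2, C9, C8, C7, C1 and C10, with a hydrogen on each of C8, C1 and C10. Both barriers count from the reactant at its lowest located minimum, at B3LYP-D3(BJ)/def2-SVP in the gas phase, with geometries and harmonic frequencies of that level; in this class one molecule passes through the saddle point. Added here is the change in zero-point energy, the energy that a molecule's vibrations keep even at absolute zero. In electronic energy 30.9 kcal/mol, with zero-point energy 28.0 kcal/mol: this reaction's correction comes to -2.9 kcal/mol. Four in five of 113 counted reactions of the class show a correction from -3.0 kcal/mol to -2.5 kcal/mol, median -2.7 kcal/mol. Among these reactions a correction of -2.7 kcal/mol brought the electronic barrier to the one with zero-point energy, within a margin of 0.3 kcal/mol, in at least four cases in five. For this reaction the median correction gives 28.2 kcal/mol, the computed barrier 28.0 kcal/mol: a gap of 0.2 kcal/mol, inside the margin.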